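We start with what is drawn on the board. The first molecule is `[CH:8]#[N+:3][CH2-:9]`, a chain of three heavy atoms: C8, N3 and C9. C8 carries one hydrogen and a triple bond to N3, N3 carries the formal positive charge, and C9 is a methylene end with the formal negative charge. Neither end of this chain bears anything beyond hydrogen. The second molecule is `O=C(C1CC1)[CH:2]=[CH2:1]`, with its double bond between C1 and C2. C1 is a terminal methylene carbon. C2 carries one hydrogen and the ketone carbonyl, and that carbonyl carbon also holds a cyclopropyl group. The acyl group thus sits directly on one reacting atom, and the other reacting atom of the alkene has hydrogens alone.

Two new carbon-carbon bonds must join the ends of the chain to the ends of the double bond, and the atoms can pair in two ways. Path 1 is `[CH:8]#[N+:3][CH2-:9].O=C(C1CC1)[CH:2]=[CH2:1]>>O=C(C1CC1)[C@@H:2]1[CH2:9][N:3]=[CH:8][CH2:1]1`: C8-C1 forms and C9-C2 forms. Path 2 is `[CH:8]#[N+:3][CH2-:9].O=C(C1CC1)[CH:2]=[CH2:1]>>O=C(C1CC1)[C@@H:2]1[CH:8]=[N:3][CH2:9][CH2:1]1`: C8-C2 forms and C9-C1 forms. On both paths C1-C2 drops to a single bond and N3-C8 drops from a triple to a double bond. The drawn products are `O=C(C1CC1)[C@H:2]1[CH2:1][CH:8]=[N:3][CH2:9]1` and `O=C(C1CC1)[C@@H:2]1[CH:8]=[N:3][CH2:9][CH2:1]1`, each with a new five-membered ring. In both transition states the ketone carbonyl is s-cis to the reacting C1-C2 double bond. The fork comes down to one question: which end of the chain meets the acyl-bearing C2?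

What would one expect from the structures alone? The forecaster reasoned that the ketone would polarise the alkene. It thought that C1 would be the electrophilic site and that C2 would be less accessible. The forecaster pictured C8 as the most nucleophilic atom of the chain. The forecaster reasoned that C8 should attack C1 first and that C9 should close onto C2 subsequently. That pairing would be path 1. Path 2 would force C2 into the bond that forms first and would join the weaker nucleophile to the better electrophile. The forecaster expected that path 1 would have the lower barrier and guessed the size of the gap.

Before any energy goes on the board, the level is ωB97M-V/def2-TZVP//B3LYP-D3(BJ)/def2-SVP in the gas phase and the energies are given in electronic energy, unless something else is named; a barrier is counted from the separated molecules. The blind forecast that path 1 would have the lower barrier holds: the barrier in electronic energy above the separated molecules at ωB97M-V/def2-TZVP//B3LYP-D3(BJ)/def2-SVP in the gas phase on path 1, -1.1 kcal/mol, is lower than that on path 2, 0.3 kcal/mol. For the size of the gap, the blind forecast of 2.0 kcal/mol for the gap by which path 1 would lie below the other, both barriers taken in electronic energy above the separated molecules at ωB97M-V/def2-TZVP//B3LYP-D3(BJ)/def2-SVP in the gas phase, came out 0.6 kcal/mol too large, which counts as a hit.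

Put side by side, path 1 is favoured over path 2, of the paths computed, and the barrier in electronic energy above the separated molecules at ωB97M-V/def2-TZVP//B3LYP-D3(BJ)/def2-SVP in the gas phase of path 2 lies 1.4 kcal/mol above that of path 1.

Now we go back along each path to its saddle point. We need a common language for bonds and atoms first: by bond order is meant the Wiberg bond order in the IAO basis, by charge the IAO charge, at B3LYP-D3(BJ)/def2-SVP. How far have the new bonds come at each saddle point? C8-C1 has covered 22% of the way to its product bond order at the transition state of path 1, and C9-C2 has covered 11% of the way to its product bond order. Turning to path 2, C8-C2 has covered 16% of the way to its product bond order at the transition state of path 2, and C9-C1 has covered 26% of the way to its product bond order. By this measure, the guess that the new bond to C2 would form first on this path does not hold. The transition state is early in both paths.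

Next come the alkene carbons, where the two paths give C1 and C2 different partners. For the first pairing the calculation has C1 with a charge of -0.23 e at the transition state of path 1 and C2 with a charge of -0.24 e. Across the fork we read C2 with a charge of -0.20 e at the transition state of path 2 and C1 with a charge of -0.27 e. Turning to the two end carbons of the chain, the two paths are about the same in the charge on C8 and the charge on C9, all at the transition state.

What about the ring products themselves? The reaction energy in electronic energy between the separate, relaxed molecules of the two sides at ωB97M-V/def2-TZVP//B3LYP-D3(BJ)/def2-SVP in the gas phase on path 2, -76.0 kcal/mol, is higher than that on path 1, -77.1 kcal/mol.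

Last, we take the barriers at the level of the geometries: the barrier in electronic energy above the separated molecules at B3LYP-D3(BJ)/def2-SVP in the gas phase on path 2, -2.3 kcal/mol, is higher than that on path 1, -3.9 kcal/mol.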